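Two bonds have to break in `O=[C:1]1[O:7][CH2:4][CH:6]=[CH:2][C@@H:3]1c1ccncc1>>O=[C:1]=[O:7].c1cc(/[CH:3]=[CH:2]/[CH:6]=[CH2:4])ccn1`: C3-C1 and C4-O7. No bond has to form between atoms that start apart. What has to be made is double-bond character at three places, C3-C2, C6-C4 and O7-C1, and the one double bond of the ring, C2-C6, has to give way.

What does the starting ring look like? The reactant `O=[C:1]1[O:7][CH2:4][CH:6]=[CH:2][C@@H:3]1c1ccncc1` is a six-membered cyclic ester, with the ring atoms in the order C1, O7, C4, C6, C2, C3. C1 is the carbonyl carbon, and O7 is the ring oxygen that joins it to the methylene carbon C4. C3 bears one hydrogen and a second six-membered ring, one with a single nitrogen atom, attached through the carbon opposite that nitrogen.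

Which atoms leave? C1 leaves with its carbonyl oxygen and with O7, as `O=[C:1]=[O:7]`. C3-C1 breaks on one side of this unit and C4-O7 breaks on the other. O7-C1 rises to a double bond, and C1 ends up with double bonds to both of its oxygens.

What remains? The carbons C3, C2, C6 and C4 stay joined in that order, as the open chain of `[CH2:4]=[CH:6]/[CH:2]=[CH:3]/c1ccncc1`. C3-C2 rises to a double bond. C6-C4 rises to a double bond, and C4 becomes a methylene end. C2-C6 drops to a single bond. As drawn, the nitrogen-bearing ring and C6 stand trans across C3-C2. The nitrogen-bearing ring holds no labelled atom, and none of its own bonds changes.

All six bond changes belong to the same step. How high is its saddle point?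

No structure was relaxed in a solvent: each number there rests on single points at the gas-phase geometries and is set against the gas phase; energies are electronic, at B3LYP-D3(BJ)/def2-SVP, the barrier counted from the minimum at the reactant end of the path; 0.5 kcal/mol or less counts as about the same. The calculation finds a barrier of 37.8 kcal/mol in the gas phase.

For acetonitrile, the conductor-like model lowers the barrier by 2.3 kcal/mol; SMD lowers it by 1.9 kcal/mol. For toluene, the conductor-like model lowers the barrier by 1.1 kcal/mol; SMD lowers it by 0.5 kcal/mol: the second counts as about the same as in the gas phase. In the conductor-like model the barrier comes out 1.2 kcal/mol lower in acetonitrile than in toluene.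

The charges are IAO charges. The labelled atoms are the ring atoms C1, O7, C4, C6, C2 and C3 of the reactant as drawn; at them C3-C1 and C4-O7 break, and C3-C2, C6-C4, O7-C1 and C2-C6 change bond order. The labelled atoms bear about as much charge, whatever its sign, at the transition state as at the reactant end of the path. In every 100 steps computed alike whose labelled atoms bear about as much charge, signs aside, at the transition state, acetonitrile in the conductor-like model lowers the barrier in 55, raises it in 12 and leaves it about the same in 33: this step belongs to the 55 with the lower barrier; in SMD acetonitrile lowers this step's barrier.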